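I start at the reactant end of the path, with every bond as drawn. The reaction is `C[Se@@:9]([CH2:2][C:3](c1cccc(F)c1)=[CH2:7])=[O:5]>>C[Se:9][O:5][CH2:7][C:3](c1cccc(F)c1)=[CH2:2]`. I read the left side first. Se9 carries three neighbours: the methyl group, O5 and C2. O5 is double-bonded to Se9 and has no other neighbour. C2 is a methylene joined to C3. C3 holds the fluorophenyl ring and a double bond to C7, a methylene end. Every atom is neutral as drawn.

Now the right side. Se9 keeps the methyl group and O5, and C2 is gone from it. O5 now bridges Se9 and C7. The double bond now joins C3 to C2. The fluorophenyl ring stays on C3 on both sides.

I list the changes and commit to them. C7-O5 forms. C2-Se9 breaks. C3-C2 rises to a double bond. C7-C3 drops to a single bond. Se9-O5 drops to a single bond. As drawn, from left to right, this step is a [2,3]-sigmatropic rearrangement of an allylic sulfoxide or selenoxide (the Mislow-Evans type). At the transition state the reacting atoms form a ring of five atoms: Se9, C2, C3, C7 and O5.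

I want heights now, so I settle the scale. Unless something else is named, barriers are counted from the minimum at the reactant end of the path and given in electronic energy, in the gas phase, at B3LYP-D3(BJ)/def2-SVP. I also want a measure for each bond. The bond orders are of Wiberg's kind, in the IAO basis.

I watch two pairs of atoms: C7 with O5, and C2 with Se9. In the calculation, 25% into the stretch of the path in which the bonds change, the electronic energy at B3LYP-D3(BJ)/def2-SVP in the gas phase stands at 6.1 kcal/mol above the minimum at the reactant end of the path; C7-O5 is 2.33 Å long (bond order 0.18), C2-Se9 is 2.33 Å long (0.58).

Where does the transition state lie? The transition state lies at 42% of the stretch of the path in which the bonds change.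

How high does it stand? The calculation gives a barrier of 7.8 kcal/mol above the minimum at the reactant end of the path, in electronic energy at B3LYP-D3(BJ)/def2-SVP in the gas phase. Beside it stands a barrier of 15.4 kcal/mol above the minimum at the reactant end of the path, in electronic energy at ωB97M-V/def2-TZVP//B3LYP-D3(BJ)/def2-SVP in the gas phase.

Is it early or late? At the transition state the two forming and breaking bonds stand, on average, at 38% of their change in bond order; under 40% counts as early and over 60% as late, so it is early; the per cent of the stretch measures something else, the place on the way.

I take that and walk on. The path runs in one stage.

I go back to the same two pairs, C7 with O5 and C2 with Se9. Along the path, 98% into the stretch of the path in which the bonds change, the electronic energy at B3LYP-D3(BJ)/def2-SVP in the gas phase stands at 11.0 kcal/mol below the minimum at the reactant end of the path; C7-O5 is 1.46 Å long (bond order 0.92), C2-Se9 is 2.92 Å long (0.06). The path goes on beyond the point at 98% of that stretch: the energy there is still 8.3 kcal/mol above the minimum at the product end of the path. The step comes out with a -19.3 kcal/mol reaction energy between the minima at the two ends of the path, in electronic energy at B3LYP-D3(BJ)/def2-SVP in the gas phase.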